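By which bonds, and over which barriers, can `Br/[CH:2]=[CH:7]/[CH:4]=[CH2:5]` and `Fc1ccc([CH:1]=[O:8])cc1` close a six-membered ring along their four rival paths?

Start with the groups on the reacting atoms as drawn. In the diene, C2 carries the bromine, C7 and C4 carry only hydrogen, and C5 is the unsubstituted methylene end. In the aldehyde, C1 carries the fluorophenyl ring, with the fluorine para to C1, and O8 is the carbonyl oxygen. The two reacting ends of the diene are C2 and C5; the two reacting atoms of the aldehyde are C1 and O8. Two pairings of these atoms exist, and they name the fork.

In the meta pairing, drawn here in its exo form as `Br/[CH:2]=[CH:7]/[CH:4]=[CH2:5].Fc1ccc([CH:1]=[O:8])cc1>>Fc1ccc([C@@H:1]2[CH2:5][CH:4]=[CH:7][C@@H:2](Br)[O:8]2)cc1`, C5-C1 and C2-O8 form. The bromine-bearing carbon then stands next to O8, and the aryl-bearing C1 next to the methylene carbon. In the ortho pairing, drawn here in its endo form as `Br/[CH:2]=[CH:7]/[CH:4]=[CH2:5].Fc1ccc([CH:1]=[O:8])cc1>>Fc1ccc([C@H:1]2[C@@H:2](Br)[CH:7]=[CH:4][CH2:5][O:8]2)cc1`, C2-C1 and C5-O8 form. The carbons bearing bromine and the aryl ring then become neighbours, and the methylene carbon is bonded to O8. In both pairings C1-O8 drops to a single bond, C2-C7 and C4-C5 drop to single bonds, and C4-C7 rises to a double bond, so the product is a six-membered ring of C1, O8 and the four diene carbons.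

The remaining two paths, `Br/[CH:2]=[CH:7]/[CH:4]=[CH2:5].Fc1ccc([CH:1]=[O:8])cc1>>Fc1ccc([C@H:1]2[CH2:5][CH:4]=[CH:7][C@@H:2](Br)[O:8]2)cc1` for endo meta and `Br/[CH:2]=[CH:7]/[CH:4]=[CH2:5].Fc1ccc([CH:1]=[O:8])cc1>>Fc1ccc([C@@H:1]2[C@@H:2](Br)[CH:7]=[CH:4][CH2:5][O:8]2)cc1` for exo ortho, make the same bonds as the other path of their pairing. The fork between exo and endo shows in the products as drawn: `Fc1ccc([C@@H:1]2[CH2:5][CH:4]=[CH:7][C@@H:2](Br)[O:8]2)cc1` and `Fc1ccc([C@H:1]2[CH2:5][CH:4]=[CH:7][C@@H:2](Br)[O:8]2)cc1` differ in configuration at C1, and so do `Fc1ccc([C@@H:1]2[C@@H:2](Br)[CH:7]=[CH:4][CH2:5][O:8]2)cc1` and `Fc1ccc([C@H:1]2[C@@H:2](Br)[CH:7]=[CH:4][CH2:5][O:8]2)cc1`.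

The open questions are these. How long are the new bonds at each transition state, where the reacting atoms form a ring of six atoms? What charges do the reacting atoms carry there? How high is each barrier, and how far do the four barriers lie apart? How do the reaction energies stand beside them?

The bond orders are of Wiberg's kind, in the IAO basis and the charges are IAO charges, at B3LYP-D3(BJ)/def2-SVP.

Begin with the meta bonds in their exo form. The new bonds there show 2.07 Å for C5-C1 and 1.95 Å for C2-O8 at the transition state of the exo meta path. The diene ends and O8 carry -0.29 e on C5, -0.05 e on C2 and -0.43 e on O8.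

Turn to the ortho bonds in their endo form. The two new bonds measure 2.15 Å for C2-C1 and 1.88 Å for C5-O8 at the transition state of the endo ortho path. The same three atoms carry -0.22 e on C2, -0.11 e on C5 and -0.42 e on O8.

Back to the meta bonds, now in endo form. The saddle point has 2.02 Å for C5-C1 and 1.98 Å for C2-O8 at the transition state of the endo meta path. Its three atoms in question carry -0.29 e on C5, -0.06 e on C2 and -0.45 e on O8.

The exo form of the ortho bonds remains. Its new bonds stand at 2.20 Å for C2-C1 and 1.87 Å for C5-O8 at the transition state of the exo ortho path. The charges there are -0.23 e on C2, -0.10 e on C5 and -0.40 e on O8.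

As for the place of these saddle points on their paths, the transition state is central in all four paths.

With the geometries settled, the heights come next. Energies are given in electronic energy at ωB97M-V/def2-TZVP//B3LYP-D3(BJ)/def2-SVP in the gas phase and a barrier is counted from the separated molecules, unless something else is named. The four paths stand, in rising order of the barrier in electronic energy above the separated molecules at ωB97M-V/def2-TZVP//B3LYP-D3(BJ)/def2-SVP in the gas phase: the endo meta path, 25.4 kcal/mol, and the endo ortho path, 25.4 kcal/mol, about the same; the exo meta path, 27.4 kcal/mol, and the exo ortho path, 27.6 kcal/mol, about the same. Take the two endo paths as a pair: the barrier in electronic energy above the separated molecules at ωB97M-V/def2-TZVP//B3LYP-D3(BJ)/def2-SVP in the gas phase of the endo ortho path and that of the endo meta path lie 0.0 kcal/mol apart, which counts as about the same. The endo meta path and the endo ortho path lie too close to name a winner.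

Now set the exo paths beside the endo meta path. In one comparison, the barrier in electronic energy above the separated molecules at ωB97M-V/def2-TZVP//B3LYP-D3(BJ)/def2-SVP in the gas phase of the exo meta path lies 2.0 kcal/mol above that of the endo meta path. In the other, the barrier in electronic energy above the separated molecules at ωB97M-V/def2-TZVP//B3LYP-D3(BJ)/def2-SVP in the gas phase of the endo meta path lies 2.2 kcal/mol below that of the exo ortho path. Across the series the calculation finds a range of 2.2 kcal/mol between the lowest and the highest value of the barrier in electronic energy above the separated molecules at ωB97M-V/def2-TZVP//B3LYP-D3(BJ)/def2-SVP in the gas phase in the series.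

A second set of barriers stands beside these. It holds a barrier of 23.0 kcal/mol in electronic energy above the separated molecules at B3LYP-D3(BJ)/def2-SVP in the gas phase on the exo meta path and a barrier of 20.0 kcal/mol in electronic energy above the separated molecules at B3LYP-D3(BJ)/def2-SVP in the gas phase on the endo ortho path. It also holds a barrier of 21.2 kcal/mol in electronic energy above the separated molecules at B3LYP-D3(BJ)/def2-SVP in the gas phase on the endo meta path and a barrier of 21.8 kcal/mol in electronic energy above the separated molecules at B3LYP-D3(BJ)/def2-SVP in the gas phase on the exo ortho path.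

For the product side, the paths come, in rising order of the reaction energy in electronic energy between the separate, relaxed molecules of the two sides at ωB97M-V/def2-TZVP//B3LYP-D3(BJ)/def2-SVP in the gas phase: the exo meta path, -29.0 kcal/mol; the endo meta path, -25.9 kcal/mol; the exo ortho path, -24.8 kcal/mol, and the endo ortho path, -24.3 kcal/mol, about the same.

Does the reaction energy go along with the barrier here?

Among the four paths, in two of the three pairs that differ in both, the lower barrier in electronic energy above the separated molecules at ωB97M-V/def2-TZVP//B3LYP-D3(BJ)/def2-SVP in the gas phase goes with the higher reaction energy between the separate, relaxed molecules of the two sides, in the other one with the lower: the two do not go one way together; in one further pair the barrier differs though the reaction energy does not.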